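Notes to self on one step: `C[C@@H](c1ccc(Cl)cc1)[CH:9]=[O+:7][BH-:5](C)C>>C[C@@H](c1ccc(Cl)cc1)[CH2:9][O:7][B:5](C)C`.

The forecaster reasoned that the boron already bound to O7 would hold H5 right next to C9.

Before going on, let me read the drawing properly. On the left, C9 carries one hydrogen and is double-bonded to O7, which bears a formal positive charge. O7 is bonded to B5, which bears a formal negative charge, two methyl groups and H5. The other substituent on C9 is a carbon carrying a hydrogen, a methyl group and a chlorophenyl ring, and this stereocentre is drawn alike on both sides. On the right, the former H5 is bonded to C9, the formal charges are gone, and B5 has three bonds: two to methyl carbons and one to O7. So H5-C9 forms and B5-H5 breaks, and C9-O7 drops to a single bond. The chlorine stays on its ring throughout.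

The step drawn here, read from left to right, is a hydride shift from boron to carbon in the Lewis adduct of a borane and a carbonyl compound.

The forecaster argued that coordination to boron would make C9 a good hydride acceptor. It reasoned that the positive charge on O7 would strongly activate the carbonyl. It reasoned that the negative charge on B5 would make H5 hydridic. The two methyl groups on boron were thought to push charge onto H5 and to make it easier to deliver. The forecaster judged the chlorophenyl ring to be remote from the atoms that move. It expected the chlorine to be a spectator. The forecaster reasoned that turning an adduct with separated charges into a neutral product with a new carbon-hydrogen bond should be strongly downhill. It concluded that a strongly downhill, activated transfer should have a low barrier and an early transition state. The compact arrangement of B5, O7, C9 and H5 was thought to keep that barrier from vanishing. The forecaster expected only a moderate stretch of B5-H5 at the transition state. It expected H5-C9 to be still long there and a good way from its final value. It guessed a figure for the barrier and a length for each of these two bonds.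

Now the calculation. Unless something else is named, an energy here is an electronic energy at ωB97M-V/def2-TZVP on geometries from B3LYP-D3(BJ)/def2-SVP in the gas phase, and a barrier is counted from the reactant at its lowest located minimum. What does the path look like? The path has a single stage.

How high is the barrier, and what does a surrounding continuum do to it? Two media come up here, one after the other. Going from the gas phase to a conductor-like polarizable continuum model of toluene at B3LYP-D3(BJ)/def2-SVP, in electronic energy, raises the barrier, counted from the reactant at its lowest located minimum, by 1.6 kcal/mol. Going from the gas phase to a conductor-like polarizable continuum model of acetonitrile at B3LYP-D3(BJ)/def2-SVP, in electronic energy, raises the barrier, counted from the reactant at its lowest located minimum, by 3.0 kcal/mol. Back to the barrier itself, across the methods used: the barrier in electronic energy above the reactant at its lowest located minimum in the gas phase, always with the saddle point and the minima on both sides as optimised at B3LYP-D3(BJ)/def2-SVP, comes to 12.4 kcal/mol at B3LYP-D3(BJ)/def2-SVP, 11.9 kcal/mol at B3LYP-D3(BJ)/def2-TZVP, 11.4 kcal/mol at ωB97X-D/6-311+G(d,p), 12.3 kcal/mol at ωB97X-D/def2-SVP and 11.5 kcal/mol at ωB97M-V/def2-TZVP. The blind forecast of 10.0 kcal/mol for the barrier in electronic energy above the reactant at its lowest located minimum at ωB97M-V/def2-TZVP//B3LYP-D3(BJ)/def2-SVP in the gas phase lies 1.5 kcal/mol under the calculated value and counts as a hit. The step as a whole comes with a reaction energy in electronic energy between the separate, relaxed molecules of the two sides at ωB97M-V/def2-TZVP//B3LYP-D3(BJ)/def2-SVP in the gas phase that comes to -47.6 kcal/mol.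

On to the geometry, one bond at a time. Take the bond that breaks. The path opens with B5-H5 at 1.23 Å at the reactant end of the path. The saddle point has B5-H5 at 1.26 Å at the transition state. The forecast of 1.35 Å for B5-H5 is 0.09 Å longer than the calculated value and counts as a hit.

Now the bond that forms. The path closes with H5-C9 at 1.10 Å at the product end of the path. The optimised transition state shows H5-C9 at 1.93 Å at the transition state. The forecast of 1.50 Å for H5-C9 is 0.43 Å shorter than the calculated value.

Charges are IAO charges and bond orders are Wiberg bond orders in the IAO basis, at B3LYP-D3(BJ)/def2-SVP. What do the bond orders look like at the saddle point? The two bonds to the moving hydrogen appear as H5-C9 with a bond order of 0.10 at the transition state and B5-H5 with a bond order of 0.80. The two bonds around the oxygen appear as C9-O7 with a bond order of 1.52 and B5-O7 with a bond order of 0.40.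

Charges come next, atom by atom, each at the same two points. The boron has 0.08 e on B5 at the reactant end of the path and 0.17 e on B5 at the transition state. The moving hydrogen has -0.07 e on H5 at the reactant end of the path and -0.02 e on H5 at the transition state. The carbon that receives it has 0.29 e on C9 at the reactant end of the path and 0.31 e on C9 at the transition state.

How far has each bond come? H5-C9 stands at 10% of its change in bond order. B5-H5 stands at 16% of its change in bond order. On average the two forming and breaking bonds stand at 13% of their change in bond order, and the calculation gives a synchronicity of 0.78 at the transition state. The blind forecast that the transition state would be early holds: this is an early transition state.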